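The ring of atoms in which the bonds change is put together from the two partners of this reaction: `CC[C:9]#[N+:6][N-:5]C.C[C:1]#[CH:3]>>CC[c:9]1[n:6][n:5](C)[c:1](C)[cH:3]1`. At the saddle point the reacting atoms form a ring of five: C9, N6 and N5 from the left-hand partner, C1 and C3 from the right-hand one. Neither partner holds a ring as drawn, so it pays to walk along each of them, atom by atom.

Left-hand partner: an open chain of three reacting atoms. C9 carries the ethyl group and is triple-bonded to N6. N6 bears a formal plus charge and has no substituent of its own. N5 is singly bonded to N6, bears a formal minus charge and carries the methyl group. The two ends of this chain are C9 and N5.

Right-hand partner: propyne. C1 is the inner alkyne carbon and carries the methyl group; C3 is the terminal carbon and keeps its hydrogen. The two ends here are C1 and C3, joined by the triple bond.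

Now pair up the ends. The ends can meet in two ways, and the labels name the way taken in this step: C9-C3 forms, and N5-C1 forms. Reading the product off the drawing gives `CC[c:9]1[cH:3][c:1](C)[n:5](C)[n:6]1`, a pyrazole with five ring atoms. Walking round it: N5 with its methyl group, then C1 with its methyl group, then C3 with the one ring hydrogen, then C9 with the ethyl group, then N6, and back to N5. The two methyl groups stand on neighbouring ring atoms. Nothing leaves: every atom of both partners is still there in the product. The formal charges on N6 and N5 are gone as drawn, and neither triple bond remains; C9-N6 and C3-C1 are ring bonds now.

Each number in a solvent rests on single points at the gas-phase geometries, in electronic energy at B3LYP-D3(BJ)/def2-SVP, and is set against the gas phase; the barrier is counted from the complex of the two partners; up to 0.5 kcal/mol counts as about the same. The calculation gives this ring closure a barrier of 11.4 kcal/mol in the gas phase. For acetonitrile, the conductor-like model lowers the barrier by 0.2 kcal/mol; SMD lowers it by 0.3 kcal/mol: both count as about the same as in the gas phase. For toluene, the conductor-like model lowers the barrier by 0.1 kcal/mol; SMD leaves it unchanged to the tenth of a kcal/mol: both count as about the same as in the gas phase. In the conductor-like model the barrier comes out about the same in acetonitrile and in toluene: 0.1 kcal/mol apart. The charges are IAO charges. The labelled atoms are C9 and N6 of the left-hand triple bond, N5 with its methyl group, and C1 and C3 of the alkyne; at them C9-C3 and N5-C1 form, while C9-N6, N6-N5 and C3-C1 stay in place and change in bond order. At the transition state the labelled atoms bear 0.12 e less charge, signs aside, than at the reactant end of the path. Take 100 steps computed alike whose labelled atoms bear over 0.10 e less charge, signs aside, at the transition state: acetonitrile in the conductor-like model lowers the barrier in 31 of them, leaves it about the same in 36 and raises it in 33; this step is among the 36 with about the same barrier; in SMD acetonitrile leaves this step's barrier about the same.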